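`C=C/[CH:1]=[N+:9](/C)[CH2-:8].C/[CH:3]=[CH:4]\CO`

I begin with the ring in which the bonds change: five atoms, C1, N9, C8, C3 and C4. I write the step down as drawn, to keep it in front of me: `C=C/[CH:1]=[N+:9](/C)[CH2-:8].C/[CH:3]=[CH:4]\CO>>C=C[C@@H:1]1[N:9](C)[CH2:8][C@H:3](C)[C@@H:4]1CO`. As drawn, from left to right, this step is a 1,3-dipolar cycloaddition of an azomethine ylide to an alkene.

I take each partner in turn, and I read only what is drawn. In the azomethine ylide, `C=C/[CH:1]=[N+:9](/C)[CH2-:8]`, C1 carries a vinyl group and stands double-bonded to N9. N9 carries a methyl group and a formal positive charge. C8 is a methylene end with a formal negative charge, singly bonded to N9. In the alkene, `C/[CH:3]=[CH:4]\CO`, C3 and C4 share the double bond. C3 carries a methyl group. C4 carries a hydroxymethyl group.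

Now the bookkeeping. Two bonds form: C1-C4 and C8-C3. C1-N9 drops to a single bond. C4-C3 drops to a single bond. Reading round the new ring on the product side, I go C1, N9, C8, C3, C4 and back to C1. C1 keeps its vinyl group, N9 its methyl group, C3 its methyl group and C4 its hydroxymethyl group. That settles the atoms, and I commit to these labels from here on.

Now I walk the path from the reactant end, one question at a time. I fix my terms here. The level is B3LYP-D3(BJ)/def2-SVP in the gas phase, the energies are given in electronic energy and a barrier is counted from the complex of the two partners, unless something else is named. The bond orders are of Wiberg's kind, in the IAO basis.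

Where does the transition state lie? The transition state is reached at 36% of the stretch of the path in which the bonds change. What do C1-C4 and C8-C3 measure there? 36% of the way along the stretch of the path in which the bonds change, the electronic energy at B3LYP-D3(BJ)/def2-SVP in the gas phase lies 6.9 kcal/mol above the complex of the two partners; C1-C4 measures 2.61 Å (bond order 0.22), C8-C3 measures 2.26 Å (0.33).

How high is the barrier? The calculation gives a barrier of 6.9 kcal/mol at B3LYP-D3(BJ)/def2-SVP in the gas phase, in electronic energy, above the complex of the two partners. Beside it stands a barrier of 8.5 kcal/mol at ωB97M-V/def2-TZVP//B3LYP-D3(BJ)/def2-SVP in the gas phase, in electronic energy, above the complex of the two partners.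

Is the transition state early or late? Early or late is judged here by the bond orders: on average the two forming bonds have come 28% of their way at the transition state (early under 40%, late over 60%), which makes it early; the place on the way, in per cent of the stretch, is a second measure. The path runs in one stage.

I note that and move on along the stretch. C1-C4 and C8-C3 are my two bonds to look at again. 98% of the way along the stretch of the path in which the bonds change, the electronic energy at B3LYP-D3(BJ)/def2-SVP in the gas phase lies 35.4 kcal/mol below the complex of the two partners; C1-C4 measures 1.81 Å (bond order 0.85), C8-C3 measures 1.58 Å (0.96). The point at 98% of that stretch is not the path's end: its energy stands 9.9 kcal/mol above the minimum at the product end of the path. The whole step carries a reaction energy of -45.3 kcal/mol at B3LYP-D3(BJ)/def2-SVP in the gas phase, in electronic energy, between the minima at the two ends of the path. For steps of this kind the more reliable ωB97M-V/def2-TZVP puts the reaction energy about 9 kcal/mol lower than B3LYP-D3(BJ)/def2-SVP does, which would make it about -54 kcal/mol for this step.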